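Start at the reactant end of the path, where every bond is still as drawn on the left. The step reads `C[N:3]([C:5](CC#N)=[O:9])[Si:2](C)(C)C>>C/[N:3]=[C:5](\CC#N)[O:9][Si:2](C)(C)C`. The step drawn here, read from left to right, is a 1,3-shift of a silyl group from nitrogen to oxygen.

The reactant, `C[N:3]([C:5](=[O:9])CC#N)[Si:2](C)(C)C`, is a tertiary amide. Its nitrogen, N3, carries three groups: a methyl group, the trimethylsilyl group through Si2, and the carbonyl carbon C5. That carbon carries the carbonyl oxygen O9 and a cyanomethyl group, which is a methylene carbon with a cyano group on it. Si2 has four bonds as drawn: three to methyl carbons and one to N3. O9 has one neighbour, C5, joined by a double bond.

The product, `C/[N:3]=[C:5](\CC#N)[O:9][Si:2](C)(C)C`, holds the same atoms in a new arrangement, and the two structures are isomers. Both are neutral and carry no formal charge. On the right, N3 has two neighbours, its methyl carbon and C5, and it is joined to C5 by a double bond. O9 has two neighbours, C5 and Si2, each by a single bond. Si2 again has four bonds: the same three to methyl carbons and one to O9.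

The atoms to watch are four: Si2, N3, C5 and O9. Si2-O9 forms and Si2-N3 breaks. N3-C5 rises to a double bond. C5-O9 drops to a single bond. The silicon group leaves N3 and arrives on O9, and these two atoms are both bonded to C5, so one atom stands between them. C5 keeps its three neighbours on both sides of the arrow: N3, O9 and the cyanomethyl group. The methyl group stays on N3, the three methyl groups stay on Si2, no hydrogen moves, and the cyano group at the end of the chain keeps its connections.

Where on the way from the left structure to the right one does the saddle point lie?

Energies are electronic, at B3LYP-D3(BJ)/def2-SVP in the gas phase, counted from the minimum at the reactant end of the path; how far a bond has come means the share made of its change in Wiberg bond order between the path's two ends. The step has a barrier of 19.9 kcal/mol and a reaction energy of +4.6 kcal/mol. The saddle point in numbers: Si2-O9 2.01 Å (bond order 0.39) and Si2-N3 2.07 Å (bond order 0.43). There the two forming and breaking bonds have come 49% of their way on the mean; in its class, 120 steps computed alike, the median is 51% and eight of ten lie between 48% and 55%: this step lies at the lower edge of that span, within a point of its end. Up to a reaction energy of +4.6 kcal/mol, their median, these steps make up the less uphill half, with saddle points at a median of 49%; the other half at 52%: 3 points apart, the less uphill half the less far along, but step by step the tie is weak (a correlation of +0.49 between reaction energy and progress; under +0.50): in this class the two halves do not part clearly; this step is of the less uphill half. From class to class: of the 159 classes computed alike, the third whose median reaction energies are the most downhill (-108.0 kcal/mol to -34.6 kcal/mol) has its classes' saddle points at a median of 26%, the middle third 39%, the third at the uphill end (-9.5 kcal/mol to +38.3 kcal/mol) 51%; this step's class, at +4.6 kcal/mol, is of the last third; for related steps textbooks know this direction, the more downhill the earlier the saddle point, as the Hammond postulate. Eight of ten or more of the steps of this step's class keep within 4 points of its median; allow for as much on a next step of the class.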